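Note to self on this pair, from the drawing up. One member as drawn: `C/[N+:4]([CH2-:8])=[CH:3]/C.C[C:2]#[C:5]C1OCCO1>>C[N:4]1[CH2:8][C:2](C)=[C:5](C2OCCO2)[C@@H:3]1C`. The azomethine ylide `[CH2-:8]/[N+:4](C)=[CH:3]\C` has two carbon ends on N4: C8 is a bare methylene end, C3 carries a methyl group, and N4 carries a methyl group of its own. The alkyne `C[C:2]#[C:5]C1OCCO1` has a methyl group on C2 and the 1,3-dioxolan-2-yl ring on C5, attached through the ring carbon that holds both oxygens. The other alkyne, `C[C:2]#[C:5]CC(=O)OC`, keeps the methyl group on C2 and has the (methoxycarbonyl)methyl group on C5, with a methylene between C5 and the ester. The ylide is the same in both. C3-C5 forms and C8-C2 forms, so a five-membered ring closes with N4 inside it. The one change sits directly on C5, an atom that gains a bond.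

The forecaster reasoned that an electron-rich ylide would make the alkyne's ability to accept density the main factor in the barrier. It reasoned that the acetal oxygens next to C5 would pull density from the alkyne more effectively than the remote ester. It thought the branched acetal carbon would oppose that gain at C3-C5. The forecaster judged that the ester's carbonyl oxygen might sit against the iminium end of the ylide and give a deeper complex, which would lift the apparent barrier of that member. The forecaster concluded that the 1,3-dioxolan-2-yl member should have the lower barrier, and it expected a gap set by two saturated groups acting only inductively.

Here the level is ωB97M-V/def2-TZVP//B3LYP-D3(BJ)/def2-SVP in the gas phase, energies are told in electronic energy and a barrier is measured from the complex of the two partners, save where something else is named. Direction first: the blind forecast that the 1,3-dioxolan-2-yl member would have the lower barrier holds: the barrier in electronic energy above the complex of the two partners at ωB97M-V/def2-TZVP//B3LYP-D3(BJ)/def2-SVP in the gas phase for the (methoxycarbonyl)methyl member, 8.6 kcal/mol, is higher than that for the 1,3-dioxolan-2-yl member, 6.9 kcal/mol. The blind forecast of 1.2 kcal/mol for the gap by which the 1,3-dioxolan-2-yl member would lie below the other, both barriers taken in electronic energy above the complex of the two partners at ωB97M-V/def2-TZVP//B3LYP-D3(BJ)/def2-SVP in the gas phase, came out 0.5 kcal/mol too small, which counts as a hit. As one number, the barrier in electronic energy above the complex of the two partners at ωB97M-V/def2-TZVP//B3LYP-D3(BJ)/def2-SVP in the gas phase of the 1,3-dioxolan-2-yl member lies 1.7 kcal/mol below that of the (methoxycarbonyl)methyl member.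

Now the transition states. Charges are IAO charges and bond orders are Wiberg bond orders in the IAO basis, at B3LYP-D3(BJ)/def2-SVP. At the saddle point the reacting atoms form a ring of five atoms in both members. The bond to ask about is C3-C5, at the atom that carries the group, and C8-C2 is the one to set against it. Bond against bond, C8-C2 and C3-C5 are about equally far along at the transition state of the 1,3-dioxolan-2-yl member, and C8-C2 and C3-C5 are about equally far along at the transition state of the (methoxycarbonyl)methyl member. On position along the path, the transition state is early in both members. The two members are about the same in the share of its change in bond order that C3-C5 has made, the share of its change in bond order that C8-C2 has made, the charge on C3, the charge on C8 and the charge on C2, all at the transition state. At the atom that carries the group, the charge on C5 at the transition state of the (methoxycarbonyl)methyl member, -0.11 e, is more positive than that at the transition state of the 1,3-dioxolan-2-yl member, -0.15 e.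

Where the step ends: the reaction energy in electronic energy between the minima at the two ends of the path at ωB97M-V/def2-TZVP//B3LYP-D3(BJ)/def2-SVP in the gas phase for the (methoxycarbonyl)methyl member, -79.1 kcal/mol, and that for the 1,3-dioxolan-2-yl member, -80.1 kcal/mol, are about the same.

Two numbers to keep for later: the calculation has a 5.8 kcal/mol barrier in electronic energy above the complex of the two partners at B3LYP-D3(BJ)/def2-SVP in the gas phase for the 1,3-dioxolan-2-yl member. Beside it stands a 7.4 kcal/mol barrier in electronic energy above the complex of the two partners at B3LYP-D3(BJ)/def2-SVP in the gas phase for the (methoxycarbonyl)methyl member.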